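Which bonds change in the step `C[C@@H:5](/[N:1]=[CH:8]/N)[CH:9]=O>>C/[CH:5]=[N:1]\[C@H:8](N)[CH:9]=O`, and what correction does its barrier take?

The bonds change in a ring of four atoms at the saddle point: C5, C9, C8 and N1. This step is classed by the bonds that change in it: a carbon-carbon bond forms, a carbon-carbon bond breaks, a carbon-nitrogen single bond becomes a double bond and a carbon-nitrogen double bond becomes a single bond; the other members are steps that start from one molecule, taken from two public data sets and computed anew, that share this pattern. The sorting looks at the changing bonds and at which of them share an atom, at nothing beyond in the molecule; the members hold up to 10 non-hydrogen atoms.

The reactant `C[C@@H:5](/[N:1]=[CH:8]/N)[CH:9]=O` is an open chain with one stereocentre, C5. Four neighbours surround C5: a methyl group, one hydrogen, N1 and C9. C9 is the carbon of a formyl group, and it bears one hydrogen and a doubly bonded oxygen. N1 is double-bonded to C8, which has three neighbours: N1, one hydrogen and an amino group. This double bond is drawn with C5 and the amino group on opposite sides. C9 and C8 share no bond in the reactant; the path between them runs through C5 and N1.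

In this step C5-C9 breaks and C9-C8 forms, so the formyl group passes from C5 to C8. In the same step C5-N1 rises to a double bond and C8-N1 drops to a single bond. The product `C/[CH:5]=[N:1]\[C@H:8](N)[CH:9]=O` has its stereocentre at C8, which now bears the formyl group, the amino group, one hydrogen and N1. C5 now has three neighbours, and its double bond to N1 is drawn with the methyl group and C8 on the same side.

Measured from the minimum at the reactant end of the path, the two barriers share one level, B3LYP-D3(BJ)/def2-SVP, which also gave geometries and harmonic frequencies; the gas counts as ideal, 1 atm, 298.15 K; in this class one molecule passes through the saddle point. The Gibbs free energy of activation is the electronic barrier plus the changes in zero-point energy and thermal enthalpy, plus the entropy term, which is minus the temperature times the change in entropy. For this step the calculation gives 74.1 kcal/mol in electronic energy and 72.8 kcal/mol in free energy: its correction is -1.3 kcal/mol. The class is counted over 139 steps: their median correction is -2.2 kcal/mol, and four in five of them fall between -4.0 kcal/mol and -0.6 kcal/mol; the step told here lies inside that range. A margin of 1.8 kcal/mol around the electronic barrier less 2.2 kcal/mol took in at least four in five of these steps: keep it for a further step. Applied here the rule yields 71.9 kcal/mol, the calculation 72.8 kcal/mol; that leaves 0.9 kcal/mol, which is inside the margin.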